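Up on the board we have `FC(F)(F)[C:3]([CH:8]=[CH2:4])=[CH2:7].C[C:6]#[C:2]C#N>>C[C:6]1=[C:2](C#N)[CH2:4][CH:8]=[C:3](C(F)(F)F)[CH2:7]1`. The trifluoromethyl group sits on C3, and C3 is bonded to C7, a methylene end, and to C8, whose other neighbour is C4, the second methylene end. On the other partner, C6 carries a methyl group and C2 carries a cyano group. Two bonds form, C4-C2 and C7-C6: C4 meets the carbon with the cyano group and C7 meets the carbon with the methyl group. As drawn, C3-C7 drops to a single bond, C4-C8 drops to a single bond and C8-C3 rises to a double bond, while C2-C6 is triple on the left and double on the right.

The step drawn here, read from left to right, is a Diels-Alder reaction with an alkyne as the dienophile.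

We work with one saddle point, where the reacting atoms form a ring of six atoms. It and the minima on both sides are optimised at B3LYP-D3(BJ)/def2-SVP, and every other level we look at is a single point on those geometries. How high is the barrier, what is the reaction energy, and how far do these numbers differ from one level to another?

The level is B3LYP-D3(BJ)/def2-SVP in the gas phase, the energies are given in electronic energy and a barrier is counted from the separated molecules, unless something else is named. On the geometry's own level the calculation gives a 15.8 kcal/mol barrier in electronic energy above the separated molecules at B3LYP-D3(BJ)/def2-SVP in the gas phase. The step comes with a reaction energy that comes to -66.3 kcal/mol in electronic energy between the separate, relaxed molecules of the two sides at B3LYP-D3(BJ)/def2-SVP in the gas phase.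

Now we take the remaining levels by name, one line on the board for each. The next line carries a 23.3 kcal/mol barrier in electronic energy above the separated molecules at B3LYP/6-31G(d)//B3LYP-D3(BJ)/def2-SVP in the gas phase. Beside it we write a reaction energy that comes to -59.1 kcal/mol in electronic energy between the separate, relaxed molecules of the two sides at B3LYP/6-31G(d)//B3LYP-D3(BJ)/def2-SVP in the gas phase. From B3LYP-D3(BJ)/def2-SVP to B3LYP/6-31G(d)//B3LYP-D3(BJ)/def2-SVP the barrier, counted from the separated molecules, rises by 7.5 kcal/mol; both barriers are in electronic energy in the gas phase.

The line below holds a 14.8 kcal/mol barrier in electronic energy above the separated molecules at B3LYP-D3(BJ)/6-31G(d)//B3LYP-D3(BJ)/def2-SVP in the gas phase. Its companion is a reaction energy that comes to -66.7 kcal/mol in electronic energy between the separate, relaxed molecules of the two sides at B3LYP-D3(BJ)/6-31G(d)//B3LYP-D3(BJ)/def2-SVP in the gas phase.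

What about another functional name? We write up a 14.5 kcal/mol barrier in electronic energy above the separated molecules at PBE0-D3(BJ)/def2-SVP//B3LYP-D3(BJ)/def2-SVP in the gas phase. Next to it goes a reaction energy that comes to -76.8 kcal/mol in electronic energy between the separate, relaxed molecules of the two sides at PBE0-D3(BJ)/def2-SVP//B3LYP-D3(BJ)/def2-SVP in the gas phase. From B3LYP-D3(BJ)/def2-SVP to PBE0-D3(BJ)/def2-SVP//B3LYP-D3(BJ)/def2-SVP the barrier, counted from the separated molecules, falls by 1.3 kcal/mol; both barriers are in electronic energy in the gas phase.

Keeping that name and taking the other basis set, we have a 16.3 kcal/mol barrier in electronic energy above the separated molecules at PBE0-D3(BJ)/def2-TZVP//B3LYP-D3(BJ)/def2-SVP in the gas phase. With it stands a reaction energy that comes to -71.5 kcal/mol in electronic energy between the separate, relaxed molecules of the two sides at PBE0-D3(BJ)/def2-TZVP//B3LYP-D3(BJ)/def2-SVP in the gas phase. From B3LYP-D3(BJ)/def2-SVP to PBE0-D3(BJ)/def2-TZVP//B3LYP-D3(BJ)/def2-SVP the barrier, counted from the separated molecules, moves by 0.5 kcal/mol: the two values count as about the same; both barriers are in electronic energy in the gas phase.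

One name remains, and its line carries a 21.7 kcal/mol barrier in electronic energy above the separated molecules at ωB97M-V/def2-TZVP//B3LYP-D3(BJ)/def2-SVP in the gas phase. Beside that we put a reaction energy that comes to -67.1 kcal/mol in electronic energy between the separate, relaxed molecules of the two sides at ωB97M-V/def2-TZVP//B3LYP-D3(BJ)/def2-SVP in the gas phase. From B3LYP-D3(BJ)/def2-SVP to ωB97M-V/def2-TZVP//B3LYP-D3(BJ)/def2-SVP the barrier, counted from the separated molecules, rises by 5.9 kcal/mol; both barriers are in electronic energy in the gas phase.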